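Here is `C[CH:14]=[N+:10]=[N-:3].C=[C:12]=[NH:6]>>C=[C:12]1[NH:6][N:3]=[N:10][CH:14]1C`, the first reaction. Here is `C[N-:11]/[O+:7]=[CH:2]\[CH2:13][C:9](N)=O>>C[N:11]([O:7][CH:2]=[CH2:13])[C:9](N)=O`, the second reaction. If I follow both barriers from electronic energy all the way to free energy, does the order of the two stay what it was, and does the distance between them stay what it was?

I start with the structures. I take the first reaction and read its left side. There are two molecules. One is `C[CH:14]=[N+:10]=[N-:3]`. C14 carries a methyl group and one hydrogen. C14 is drawn with a double bond to N10. N10 carries the positive formal charge. N10 is drawn with a double bond to N3. N3 is the end of the chain and carries the negative formal charge. The other molecule is `C=[C:12]=[NH:6]`. C12 is its middle atom, with a double bond on each side. One double bond goes to a methylene end that has no label. The other goes to N6. N6 carries one hydrogen.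

Now the right side, `C=[C:12]1[NH:6][N:3]=[N:10][CH:14]1C`. It is one molecule, and it is a ring. I count five ring atoms. I walk round it: C12, N6, N3, N10, C14, and back to C12. Which bonds are new? N6-N3 forms. C14-C12 forms. Each new bond joins an atom of one molecule to an atom of the other. Two bonds form and none breaks. N6-C12 drops to a single bond. C14-N10 drops to a single bond. N3 and N10 are drawn with a double bond on both sides of the arrow. The methylene end keeps its double bond to C12 and stands outside the ring. The methyl group stays on C14. The hydrogen stays on N6. Both formal charges are gone.

I turn to the second reaction. One molecule stands on the left, `C[N-:11]/[O+:7]=[CH:2]\[CH2:13][C:9](N)=O`. N11 carries a methyl group and the negative formal charge. N11 is bonded to O7. O7 carries the positive formal charge and is drawn with a double bond to C2. C2 carries one hydrogen and is bonded to C13, a methylene group. C13 is bonded to C9. C9 is the carbon of a primary amide: it bears a carbonyl oxygen and an amino group. On the right stands `C[N:11]([O:7][CH:2]=[CH2:13])[C:9](N)=O`. It is still one molecule, an open chain. N11-C9 forms. C9-C13 breaks. One bond forms and one breaks. The amide carbon, with its oxygen and its amino group, has moved from a carbon to a nitrogen. C2-C13 rises to a double bond. C2-O7 drops to a single bond. C9 now has nitrogen on two sides, the amino group and N11. C2 and C13 make a vinyl group on O7. The formal charges are gone here too.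

Where are the two alike? Each starts from a structure drawn with a positive and a negative formal charge on neighbouring atoms. In each the negative charge is on a nitrogen, and that nitrogen takes a new bond. Each ends without a formal charge. Every hydrogen stays on the atom it began on. Where are they not alike? The first reaction closes a ring, and the second reaction ends as an open chain. The first reaction breaks nothing, and the second reaction gives up a carbon-carbon bond. Oxygen appears in the second reaction alone. They share no molecule, and much differs. On what goes in, two molecules go into the first reaction, one into the second reaction; in neither is a hydrogen among the atoms whose bonds form or break.

Now I need energies, and a convention for them. All barriers here stand at ωB97M-V/def2-TZVP on geometries from B3LYP-D3(BJ)/def2-SVP in the gas phase; the first reaction's barriers are counted from the separated molecules, the second's from the minimum at the reactant end of the path. The frequencies at B3LYP-D3(BJ)/def2-SVP give the zero-point and thermal terms; the temperature is 298.15 K. From electronic energy to free energy, the first reaction's barrier in kcal/mol reads 15.1, 17.1 (zero-point energy added), 16.0 (enthalpy), 29.3 (free energy, harmonic, 1 atm), 27.4 (free energy, low modes after Grimme, 1 M). The second reaction's barrier in kcal/mol: electronic energy 14.9; with zero-point energy 14.2; enthalpy 13.5; free energy (harmonic, 1 atm) 15.9; free energy (low modes after Grimme, 1 M) 15.2.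

What does zero-point energy do to each barrier? In the calculation, adding zero-point energy moves the second reaction's barrier by -0.7 kcal/mol and the first reaction's by +2.0 kcal/mol: the second reaction's step is the lower by 2.7 kcal/mol. Which step along the five kinds of energy is the largest in size? By the computed numbers, the largest single step in size is the same in both reactions, the entropy term: +13.3 kcal/mol in the first, +2.4 kcal/mol in the second. How do the two steps from enthalpy to free energy stand side by side? From enthalpy to free energy (harmonic, 1 atm) the first reaction's barrier shifts by +13.3 kcal/mol and the second reaction's by +2.4 kcal/mol; 10.9 kcal/mol lies between the two steps, and the higher one is the first reaction's. One item is left, the standard state. Moving the standard state from 1 atm to 1 M lowers the free-energy barrier by 1.9 kcal/mol at 298.15 K (RT ln 24.46) where two molecules become one saddle point, as in the first reaction, and leaves it as it is where one species goes in, as in the second reaction. Back to my opening question. The calculation finds that the two barriers, within 1.0 kcal/mol of each other in electronic energy, lie 12.2 kcal/mol apart in free energy (low modes after Grimme, 1 M), the first reaction's the higher. Is this pair alone among pairs of its kind? As in 100 of 100 pairs of this kind, the reaction from two molecules has the higher step from enthalpy to free energy. Where two molecules must meet, the saddle point has less freedom of motion than the separate molecules; the entropy lost, times the temperature, adds to the free-energy barrier.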